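Start with the drawing: `C[C:1](=O)[O:2]/[C:3](C)=[CH:7]\[C:9](C)=[N:8]\c1ccco1>>C[C:1](=O)[N:8](c1ccco1)/[C:9](C)=[CH:7]\[C:3](C)=[O:2]`. On the left, C1 is the carbonyl carbon of an acetyl group, and it is bonded to O2. O2 sits on C3, which also carries a methyl group and is double-bonded to C7. C7 has one hydrogen and is bonded to C9, which carries a second methyl group and a double bond to N8. N8 bears a furan ring, attached through the ring carbon next to the ring oxygen. The furan ring is the same on both sides of the arrow.

The step drawn here, read from left to right, is a 1,5-shift of an acyl group from oxygen to nitrogen.

Reading across the arrow, N8-C1 forms and O2-C1 breaks. C9-C7 rises to a double bond and C3-O2 rises to a double bond, while N8-C9 drops to a single bond and C7-C3 drops to a single bond. The right side carries the acetyl group on N8 and a ketone carbonyl at C3.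

Anyone planning around this step has three questions. How high is the pass between the two structures? How much does that number differ from level to level? Where does the product sit against the reactant?

The saddle point and the minima on both sides were optimised at B3LYP-D3(BJ)/def2-SVP. What follows is electronic energy at B3LYP-D3(BJ)/def2-SVP in the gas phase wherever nothing else is named, with each barrier counted from the reactant at its lowest located minimum. On those structures the step has a barrier in electronic energy above the reactant at its lowest located minimum at B3LYP-D3(BJ)/def2-SVP in the gas phase that comes to 10.4 kcal/mol. Two other levels are single points on the same saddle point and the same minima. The first gives the step a barrier in electronic energy above the reactant at its lowest located minimum at M06-2X/6-31G(d)//B3LYP-D3(BJ)/def2-SVP in the gas phase that comes to 12.2 kcal/mol. The second gives it a barrier in electronic energy above the reactant at its lowest located minimum at M06-2X/def2-TZVP//B3LYP-D3(BJ)/def2-SVP in the gas phase that comes to 11.8 kcal/mol.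

Now the two ends of the arrow. The step comes out with a reaction energy of -4.7 kcal/mol in electronic energy between the separate, relaxed molecules of the two sides at B3LYP-D3(BJ)/def2-SVP in the gas phase. The first single point gives a reaction energy of -4.3 kcal/mol in electronic energy between the separate, relaxed molecules of the two sides at M06-2X/6-31G(d)//B3LYP-D3(BJ)/def2-SVP in the gas phase. The second gives a reaction energy of -5.1 kcal/mol in electronic energy between the separate, relaxed molecules of the two sides at M06-2X/def2-TZVP//B3LYP-D3(BJ)/def2-SVP in the gas phase.

Anyone reading a barrier in a paper needs the size of the gap between levels, so I set each single point against the level that found the structures. Set against B3LYP-D3(BJ)/def2-SVP, M06-2X/6-31G(d)//B3LYP-D3(BJ)/def2-SVP raises the barrier, counted from the reactant at its lowest located minimum, by 1.8 kcal/mol, both in electronic energy in the gas phase. In the same way, set against B3LYP-D3(BJ)/def2-SVP, M06-2X/def2-TZVP//B3LYP-D3(BJ)/def2-SVP raises the barrier, counted from the reactant at its lowest located minimum, by 1.5 kcal/mol, both in electronic energy in the gas phase.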